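The bonds that change can be read straight off the drawing: `C=N/[CH:8]=[C:4](\[OH:9])[C:5](=C)C>>[H]/[O+:9]=[C-:4]\[CH:8](N=C)[C:5](=C)C`. The starting material is an enol whose hydroxyl-bearing carbon carries an isopropenyl group, with a methylene imine nitrogen on the other alkene carbon. The isopropenyl group migrates across that alkene: C5-C8 forms and C4-C5 breaks. The product is drawn with a protonated oxygen double-bonded to a carbon bearing a formal negative charge.

In e, and in the order reactant end of the path, transition state, product end, the labelled atoms bear these IAO charges, at B3LYP-D3(BJ)/def2-SVP: O9 -0.46, -0.42, -0.34; C4 0.23, -0.01, -0.03; C5 0.02, 0.07, 0.04; C8 -0.15, -0.01, -0.06.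

C4 is the enol carbon that holds the hydroxyl group and gives up the isopropenyl group; on the way to the transition state C4 has become more negative by 0.24 e: the largest such shift among the labelled atoms. C8 is the neighbouring alkene carbon, bonded to the imine nitrogen, and it receives the migrating group; the largest shift toward positive charge among the labelled atoms on the way to the transition state is C8's: 0.14 e. Of the whole shift in charge on the labelled atoms the larger part lies before the transition state.

Once more in the order reactant end of the path, transition state, product end, the bonds that change have these Wiberg orders (IAO basis, at B3LYP-D3(BJ)/def2-SVP): C5-C8 0.00, 0.60, 0.98; C4-C5 1.05, 0.57, 0.01; C4-O9 1.13, 1.21, 1.56; C4-C8 1.58, 1.22, 1.00.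

At the transition state C5, the central carbon of the isopropenyl group, makes up a ring of three atoms with C4 and C8, and the hydroxyl oxygen O9 stands outside that ring. Over the bonds that form or break (C5-C8 and C4-C5), and not over those that only change their order, the synchronicity at the transition state comes to 0.86; at 1 all of them would have gone through the same share of their change in bond order. Added up over the changing bonds that end at one atom, the Wiberg orders at the reactant end of the path, at the transition state and at the product end come to: C4 (C4-C5, C4-O9 and C4-C8): 3.76, 3.00, 2.57, at the transition state neither lowest nor highest by as much as 0.10; C8 (C5-C8 and C4-C8): 1.58, 1.82, 1.98, at the transition state neither lowest nor highest by as much as 0.10.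

For this migration of the isopropenyl group from the hydroxyl carbon to its neighbour, the calculation gives a barrier of 78.3 kcal/mol in electronic energy above the minimum at the reactant end of the path at ωB97M-V/def2-TZVP//B3LYP-D3(BJ)/def2-SVP in the gas phase.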